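Which bonds have to be made and broken, atom by atom, in `Cl[C:3]#[N+:4][O-:6].CO/[CH:7]=[CH:1]\C>>CO[C@@H:7]1[O:6][N:4]=[C:3](Cl)[C@@H:1]1C`?

As drawn, from left to right, this step is a 1,3-dipolar cycloaddition of a nitrile oxide to an alkene.

Two bonds have to be made: C3-C1 and O6-C7. No bond has to be broken outright, and the other changes are changes of order. C1-C7 drops to a single bond. C3-N4 is drawn triple on the left and double on the right. O6-N4 is drawn single on both sides.

What are the two molecules? The nitrile oxide `[O-:6][N+:4]#[C:3]Cl` is a chain of chlorine, C3, N4 and O6, with a formal positive charge on N4 and a formal negative charge on O6. The alkene `C/[CH:1]=[CH:7]\OC` has a methyl group on C1 and a methoxy group on C7, both drawn on the same side of the C1-C7 double bond.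

What sits at the four atoms that gain a new partner? C3 bears the chlorine and no hydrogen. O6 is the end of the chain and bears nothing else. C7 bears the methoxy group and one hydrogen, and C1 bears the methyl group and one hydrogen.

Which end of the alkene goes to which end of the nitrile oxide? As drawn, C3 bonds to the methyl-bearing C1, and O6 bonds to the methoxy-bearing C7.

What is new in the product `CO[C@@H:7]1[O:6][N:4]=[C:3](Cl)[C@@H:1]1C`? The two new bonds close a five-membered ring of O6, N4, C3, C1 and C7, and the formal charges are gone. C7 now carries two oxygens, and C1 carries C3 beside its methyl group. C7 and C1 are both drawn as stereocentres.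

Gas phase, electronic energies, barriers from the complex of the two partners; the geometries come from B3LYP-D3(BJ)/def2-SVP. The two molecules first bind to a complex that lies 7.2 kcal/mol below them at B3LYP-D3(BJ)/def2-SVP; from the separated molecules the saddle point stands at 0.5 kcal/mol: the barriers here count from the complex, where the climb starts. Keep basis-set superposition in mind: with a double-zeta basis, partners that sit close use each other's basis functions, so the complex and the saddle point both come out a few kcal/mol too low relative to the separated molecules.

7.7 kcal/mol at B3LYP-D3(BJ)/def2-SVP, 11.9 kcal/mol at ωB97M-V/def2-TZVP: this step's barrier moves by +4.2 kcal/mol between the two. The 1,474 steps of its class computed alike show +2.7 kcal/mol in the median for that change, eight of ten between +1.7 kcal/mol and +3.5 kcal/mol: this step lies over the upper end of that span. A next step of this class computed alike: its barrier at B3LYP-D3(BJ)/def2-SVP plus the class's median, give or take 1.0 kcal/mol, is what to expect at ωB97M-V/def2-TZVP: it held in eight of ten or more of these steps. For this step the sum is 10.4 kcal/mol and the barrier at ωB97M-V/def2-TZVP 11.9 kcal/mol: 1.5 kcal/mol apart, outside the allowance; taken as it is, the barrier at B3LYP-D3(BJ)/def2-SVP misses that at ωB97M-V/def2-TZVP by 4.2 kcal/mol; this step is itself among the 1,474 steps counted.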